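The first thought on seeing `Clc1ccc([CH:4]=[N+:9]=[N-:8])cc1.COCC[C:6]#[CH:2]>>COCC[C:6]1=[CH:2][C@H:4](c2ccc(Cl)cc2)[N:9]=[N:8]1` would be of a dipole with C4 and N8 as its two ends, reaching across to C2 and C6 of the triple bond. As drawn, from left to right, this step is a 1,3-dipolar cycloaddition of a diazo compound to an alkyne. Partner A is `[N-:8]=[N+:9]=[CH:4]c1ccc(Cl)cc1`, which bears C4, N8 and N9, and partner B is `[CH:2]#[C:6]CCOC`, which bears C2 and C6. C4 carries a hydrogen and the para-chlorophenyl group, N9 is the central nitrogen and N8 the terminal one. As drawn, N9 bears the formal positive charge and N8 the formal negative charge. C2 is the terminal alkyne carbon with its hydrogen, and C6 carries the methoxyethyl chain. Two bonds form, C4-C2 and N8-C6, and they close a ring of five atoms in the drawn product. That ring holds C4, N9, N8, C6 and C2 in this sequence, with a double bond between the two nitrogens and another between C6 and C2. C4-N9 drops to a single bond, and the triple bond C2-C6 is drawn as a double bond in the product.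

The forecaster reasoned that no bond would break outright, and it concluded that the step would run strongly downhill. It inferred that such a step should have an early transition state. The forecaster reasoned that C4 would be the nucleophilic end of the dipole, and it thought that the para-chlorophenyl group would spread charge and keep the dipole reasonably reactive. The methoxyethyl chain was thought to be only weakly donating. The forecaster expected the filled orbital of the dipole to meet the empty orbital of the alkyne. It reasoned that the largest coefficients would sit on C4 and C2, and it concluded that C4-C2 should be the shorter of the two new bonds at the transition state. The forecaster argued that N8-C6 would stay longer because the nitrogen end would be the weaker nucleophile and C6 would carry the chain. It assumed that the linear alkyne would have to bend at some cost. The forecaster judged that bringing two molecules together would add a further free-energy cost on top of the electronic barrier. It concluded that these costs would fix the height of the free-energy barrier.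

The calculation locates a saddle point with a single imaginary frequency of 467i cm-1. Along the path the bonds change in one stage. Of the stretching of the two forming bonds in the imaginary mode, C4-C2 makes up 61%. For the product, the optimised structure has a C4-C2 distance of 1.50 Å at the product end of the path and an N8-C6 distance of 1.44 Å. Back at the saddle point, the geometry shows a C4-C2 distance of 2.22 Å at the transition state. The forecast of 2.25 Å for C4-C2 turned out 0.03 Å too long, which counts as a hit. On the nitrogen side, the same structure has an N8-C6 distance of 2.30 Å. The forecast of 2.55 Å for N8-C6 turned out 0.25 Å too long.

How far have the bonds travelled? The bond orders are of Wiberg's kind, in the IAO basis and the charges are IAO charges, at B3LYP-D3(BJ)/def2-SVP. The new bonds carry a C4-C2 bond order of 0.30 at the transition state and an N8-C6 bond order of 0.25. Inside the partners, the computed structure keeps a C4-N9 bond order of 1.26, a C2-C6 bond order of 2.55 and an N8-N9 bond order of 2.28. C4-C2 has covered 30% of the way to its product bond order, and N8-C6 has covered 24% of the way to its product bond order. On average the two forming bonds stand at 27% of their change in bond order. The blind forecast that the transition state would be early holds: this is an early transition state.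

Energies come next. The setting, unless another is named: free energy (low modes after Grimme, 1 M), ωB97M-V/def2-TZVP//B3LYP-D3(BJ)/def2-SVP, the gas phase, with a barrier measured from the separated molecules. For the whole step, the calculation yields a reaction energy of -35.9 kcal/mol between the separate, relaxed molecules of the two sides, in free energy (low modes after Grimme, 1 M) at ωB97M-V/def2-TZVP//B3LYP-D3(BJ)/def2-SVP in the gas phase. The height of the saddle point remains to be read. On the geometries optimised at B3LYP-D3(BJ)/def2-SVP, the saddle point's and those of the minima on both sides, the barrier in free energy (low modes after Grimme, 1 M) above the separated molecules in the gas phase comes to 25.7 kcal/mol at B3LYP-D3(BJ)/def2-SVP, 30.1 kcal/mol at B3LYP/6-31G(d), 23.9 kcal/mol at B3LYP-D3(BJ)/6-31G(d), 28.8 kcal/mol at ωB97X-D/def2-SVP and 29.0 kcal/mol at ωB97M-V/def2-TZVP. The blind forecast of 23.0 kcal/mol for the barrier in free energy (low modes after Grimme, 1 M) above the separated molecules at ωB97M-V/def2-TZVP//B3LYP-D3(BJ)/def2-SVP in the gas phase turned out 6.0 kcal/mol too low.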